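What actually happens when `O=[C:2]=[CH:8]Br` meets the aldehyde `COC(=O)OC[CH:3]=[O:9]` to give `COC(=O)OC[C@H]1OC(=O)[C@H]1Br`, and how high is the climb?

Let's begin with what the drawings tell us. In the first molecule, the central carbon C2 carries a doubly bonded oxygen and is doubly bonded to C8 as well. C8 bears a bromine and one hydrogen. In the second molecule, the aldehyde carbon C3 is doubly bonded to O9 and carries one hydrogen and a methylene group. That methylene leads through an oxygen to the methyl carbonate group. The product is drawn with a four-membered ring holding one oxygen. Its ring atoms are C3, C8, C2 and O9, with the bromine still on C8 and the methylene still on C3. Two bonds form, C8-C3 and C2-O9. C8-C2 drops to a single bond, and C3-O9 drops to a single bond.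

From these structures, one would expect C2 to be strongly electrophilic, with the bromine on C8 making it more so. The aldehyde oxygen O9 should then act as the nucleophile. The forecaster reasoned that O9 would attack C2 and that C8 would close onto C3 only once C2-O9 was largely established. The forecaster concluded that the path would run in two stages through one saddle point. The forecaster judged that this saddle point would lie around the middle of the path. It assumed that the bromine would lower the barrier of a thermal cycloaddition, and it guessed a value on those grounds.

Now we can turn to the calculation. The level is B3LYP-D3(BJ)/def2-SVP in the gas phase and the energies are given in electronic energy, unless something else is named; a barrier is counted from the complex of the two partners. Charges are IAO charges and bond orders are Wiberg bond orders in the IAO basis.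

Take the stretch of the path in which the bonds change, and look at the two contacts C8-C3 and C2-O9 near its start. 1% into the stretch of the path in which the bonds change, the electronic energy at B3LYP-D3(BJ)/def2-SVP in the gas phase stands at 11.1 kcal/mol above the complex of the two partners; C8-C3 is 2.51 Å long (bond order 0.06), C2-O9 is 2.38 Å long (0.05).

Where on this path does the top lie? The transition state comes at 30% of the stretch of the path in which the bonds change. The blind forecast that the transition state would be central does not hold: judged by how far the bond changes have come, the transition state is early.

How high is that top? The climb to the transition state comes out as a barrier of 21.7 kcal/mol in electronic energy above the complex of the two partners at B3LYP-D3(BJ)/def2-SVP in the gas phase. Beside it stands a barrier of 23.8 kcal/mol in electronic energy above the complex of the two partners at ωB97M-V/def2-TZVP//B3LYP-D3(BJ)/def2-SVP in the gas phase. On the height, the blind forecast of 27.0 kcal/mol for the barrier in electronic energy above the complex of the two partners at B3LYP-D3(BJ)/def2-SVP in the gas phase was 5.3 kcal/mol too high.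

How do the two new bonds progress along the path? C8-C3 is half changed at 38% of the stretch of the path in which the bonds change, and C2-O9 is half changed at 39% of that stretch. For the sequence, the blind forecast that C2-O9 would change before C8-C3 along the path stays open: the calculation does not settle it.

And what is the overall shape of the path? The forecast that the path would run in two stages does not hold: the path has a single stage.

Finally, go to the product end of the stretch and look at the same two atom pairs, which now belong to the four-membered ring. 98% into the stretch of the path in which the bonds change, the electronic energy at B3LYP-D3(BJ)/def2-SVP in the gas phase stands at 11.9 kcal/mol below the complex of the two partners; C8-C3 is 1.59 Å long (bond order 0.94), C2-O9 is 1.40 Å long (0.96).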